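The bonds that have to be broken in `c1ccc(OC[C@:6]2([Cl:9])[N:5]=[N:3]2)cc1>>c1ccc(OC[C:6][Cl:9])cc1.[N:5]#[N:3]` are C6-N5 and C6-N3, and N5-N3 rises to a triple bond; no bond between atoms that were previously apart is drawn as new. The step drawn here, read from left to right, is a loss of dinitrogen from a diazirine to a carbene. In the reactant `[Cl:9][C:6]1(COc2ccccc2)[N:5]=[N:3]1`, C6, N5 and N3 make up a three-membered ring, and the double bond of that ring lies between the two nitrogens, N5 and N3. C6 is the one carbon of this ring and carries four bonds: one to N5, one to N3, one to the chlorine Cl9 and one to a methylene carbon outside the ring. That methylene carbon is joined to an ether oxygen, and the oxygen to a six-membered phenyl ring, which makes the substituent on C6 a phenoxymethyl group. N5 and N3 bear no substituent; each has its ring bonds alone. Cl9 is attached directly to the carbon that gives up both nitrogens. The phenyl ring, the ether oxygen and the methylene carbon stand on both sides of the arrow with the same connections, and no atom carries a formal charge as drawn. The products are `[N:5]#[N:3]`, in which N5 and N3 are joined by a triple bond and bear nothing else, and `[Cl:9][C:6]COc1ccccc1`, in which C6 now bears two bonds, one to Cl9 and one to the methylene carbon, and the three-membered ring is gone. Gas phase, electronic energies, barriers from the reactant at its lowest located minimum; the geometries come from B3LYP-D3(BJ)/def2-SVP. -0.2 kcal/mol: by so much this step's barrier moves from B3LYP-D3(BJ)/def2-SVP, 33.5 kcal/mol, to ωB97M-V/def2-TZVP, 33.3 kcal/mol. Its class, 56 steps computed alike, has a median of +1.3 kcal/mol for that change, with eight of ten from -0.2 kcal/mol to +2.7 kcal/mol: this step lies at the lower edge of that span. A next step of this class computed alike: its barrier at B3LYP-D3(BJ)/def2-SVP plus the class's median, give or take 1.5 kcal/mol, is what to expect at ωB97M-V/def2-TZVP: it held in eight of ten or more of these steps. This step's own sum, 34.8 kcal/mol, misses its barrier at ωB97M-V/def2-TZVP by 1.5 kcal/mol: within the allowance; taken as it is, the barrier at B3LYP-D3(BJ)/def2-SVP misses that at ωB97M-V/def2-TZVP by 0.2 kcal/mol; this step is itself among the 56 steps counted.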